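Which bonds have to be made and broken in `C[C:8]1=[C:1](c2cccc([N+](=O)[O-])c2)[CH2:7][CH:9]=[CH:10][CH2:3]1>>C[c:8]1[c:1](-c2cccc([N+](=O)[O-])c2)[cH:7][cH:9][cH:10][cH:3]1.[H][H]`?

The step drawn here, read from left to right, is a loss of dihydrogen from a cyclohexa-1,4-diene to an arene.

H7-H3 is the one bond that forms, and it makes up the second product, dihydrogen. The bonds that break are H7-C7 and C3-H3.

Where do these hydrogens sit in the reactant? The reactant `C[C:8]1=[C:1](c2cccc([N+](=O)[O-])c2)[CH2:7][CH:9]=[CH:10][CH2:3]1` is built on a six-membered carbon ring, and the ring atoms run C8, C1, C7, C9, C10, C3. C7 and C3 are its two methylene carbons. C7 carries H7 and one further hydrogen, C3 carries H3 and one further hydrogen, and two ring atoms separate C7 from C3 on either path round the ring.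

What stands next to these two carbons? C7 is bonded to C1 and C9, and C3 is bonded to C8 and C10. C1 bears a phenyl ring with a nitro group meta to the bond that joins the two rings. C8 bears a methyl group. C9 and C10 carry one hydrogen each.

What becomes of the ring bonds? C7-C1, C7-C9, C8-C3 and C3-C10, drawn single in the reactant, gain double-bond character. C1-C8 and C10-C9, drawn double in the reactant, are ring bonds of the arene in the product `C[c:8]1[cH:3][cH:10][cH:9][cH:7][c:1]1-c1cccc([N+](=O)[O-])c1`, where C7 and C3 carry one hydrogen each.

All barriers rest on electronic energies from B3LYP-D3(BJ)/def2-SVP; the zero of every barrier is the reactant at its lowest located minimum; the structures are the gas-phase ones throughout, and a solvent model is laid on them in single-point calculations. This step's barrier stands at 45.3 kcal/mol in the gas phase and at 45.1 kcal/mol in a conductor-like polarizable continuum model of toluene: the change of medium shifts the barrier by -0.2 kcal/mol. Among the steps counted for the class, 117 in all, the median shift of the barrier is -0.2 kcal/mol; eight of ten lie between -0.3 kcal/mol and -0.1 kcal/mol; this step is one of the counted; it lies within that span. If a further step of this class is in question, the class's rule gives that step's barrier in the conductor-like model of toluene as the one in the gas phase less 0.2 kcal/mol; the margin that goes with the estimate is 0.1 kcal/mol, the span's greatest distance from the median; the margin is as wide as the shift scatters in the class and says nothing of a model's accuracy. Put to this step, the rule gives 45.3 kcal/mol less 0.2 kcal/mol, or 45.1 kcal/mol: to the tenth the barrier computed in the conductor-like model of toluene; had nothing been taken off, 0.2 kcal/mol would lie between the two.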